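A: Seeing the two structures, the forecaster thought of two hydroxyl groups trading places between neighbouring carbons. The reactant is `C[C@@](N)(O)C(N)(O)O` and the product is `C[C@](N)(O)C(N)(O)O`. With labels the step is `C[C@@:1](N)([OH:7])[C:2](N)(O)[OH:3]>>C[C@:1](N)([OH:3])[C:2](N)(O)[OH:7]`.

B: Let me read the bonds off the drawing. C1-O7 breaks and C2-O3 breaks. C2-O7 forms and C1-O3 forms. The reacting atoms are C1, C2, O3 and O7, a ring of four atoms at the transition state.

A: Yes. The forecaster reasoned that the two sides should be close in energy, since only the positions of the two hydroxyl groups differ. From that it reasoned that the transition state should be central. Each oxygen was expected to be shared about equally by the two carbons.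

B: Did the forecaster think the two carbons would behave alike?

A: Only roughly. The forecaster argued that the amino group on each carbon would soften the positive charge that builds as the carbon-oxygen bonds stretch. It reasoned that the methyl group on C1 should help there as a donor, while the second hydroxyl on C2 was thought to pull electron density away. The forecaster concluded that C1 would bear positive character with greater ease. The oxygens were therefore expected to lean toward C2, with the C1-O3 contact somewhat longer than the C2-O3 contact.

B: And the height of the barrier?

A: The forecaster judged that two oxygens bridging at once in a four-membered arrangement would be costly, even with help from the donors. It expected all the bridging bonds to be stretched a good deal.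

B: Then the calculation. Whose numbers are these?

A: That comes before anything else.

The energies are electronic energies at B3LYP-D3/TZVP in the gas phase, each side as the set optimised it: the energies and the saddle point come from the RGD1 data set, which assigned the saddle point to this reaction with a trained classifier and reports no path followed from it at a DFT level. Ours are the bond orders (Wiberg, IAO basis) and the IAO charges, at B3LYP-D3(BJ)/def2-SVP on the set's geometries.

B: What does the ring look like at the saddle point?

A: The four contacts come in two pairs, with C2-O7 at 2.01 Å and C1-O3 at 2.15 Å and C2-O3 at 2.01 Å and C1-O7 at 2.15 Å at the transition state. On the contacts of O3: C1-O3 at the transition state, 2.15 Å, is longer than C2-O3, 2.01 Å.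

B: Do the bond orders pair up the same way?

A: On the two forming bonds: the bond order of C2-O7 at the transition state, 0.33, is larger than that of C1-O3, 0.21. On the two breaking bonds: the bond order of C1-O7 at the transition state, 0.21, is smaller than that of C2-O3, 0.33.

B: How far has each bond changed at that point?

A: For the bonds of O3: C1-O3 stands at 20% of its change in bond order at the transition state, and C2-O3 stands at 68% of its change in bond order. For the bonds of O7: C2-O7 stands at 32% of its change in bond order, and C1-O7 stands at 80% of its change in bond order. Over the whole ring, on average the four forming and breaking bonds stand at 50% of their change in bond order.

B: Where does the charge sit?

A: The calculation puts 0.32 e on C1 and 0.50 e on C2. The two oxygens carry -0.78 e on O3 and -0.78 e on O7.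

B: Now the energies. How high is the saddle point?

A: The calculation gives a barrier of 67.4 kcal/mol above the reactant. Between the two sides it gives a reaction energy that comes to 0.0 kcal/mol. For the way back it gives a reverse barrier above the product that comes to 67.4 kcal/mol.

B: Item by item, then. What of the character of the transition state?

A: On its position: the blind forecast that the transition state would be central holds: the saddle point is central.

B: And the two contacts of O3?

A: On the contact to C2: the blind forecast of 1.92 Å for C2-O3 at the transition state is 0.09 Å shorter than the calculated value and counts as a hit. On the contact to C1: the forecast of 1.98 Å for C1-O3 is 0.17 Å shorter than the calculated value.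

B: That leaves the energy.

A: On the height: the blind forecast of 48.0 kcal/mol for the barrier lies 19.4 kcal/mol under the calculated value.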